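A: Begin at the reactant end of the path, with `COC(=O)Oc1cncc(N=[N+]=[N-])n1`: every bond stands there as drawn.

B: And where does it go? Give me the whole step with labels.

A: The step is `COC(=O)Oc1cnc[c:9]([N:8]=[N+:2]=[N-:5])[n:3]1>>COC(=O)Oc1cnc[c:9]2[n:8][n:2][n:5][n:3]12`. As drawn, from left to right, this step is an azide-tetrazole ring closure.

B: Take the left side of the drawing first. What hangs on the ring?

A: The six-membered ring holds two nitrogens, and one of its carbons carries a carbonate group with a methyl end. C9 bears a chain of three nitrogens, N8, N2 and N5, with N8 attached to C9. N5 is the terminal atom of that chain. N3 is the ring nitrogen joined to C9.

B: And the right side?

A: N5 is bonded to N3 there, so a ring closes through N3, C9, N8, N2 and N5. The product has a five-membered ring of four nitrogens and one carbon, fused to the six-membered ring.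

B: Which bond is the new one?

A: N3-N5 forms. The carbonate group is drawn alike on both sides.

B: What terms do we use for the numbers?

A: Here the level is B3LYP-D3(BJ)/def2-SVP in the gas phase, energies are told in electronic energy and a barrier is measured from the minimum at the reactant end of the path, save where something else is named. By bond order is meant the Wiberg bond order in the IAO basis.

B: What energy and what distance belong to N3 and N5 at the midpoint of the stretch in which the bonds change?

A: 50% of the way along the stretch of the path in which the bonds change, the electronic energy at B3LYP-D3(BJ)/def2-SVP in the gas phase lies 23.9 kcal/mol above the minimum at the reactant end of the path; N3-N5 measures 1.93 Å (bond order 0.46).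

B: Where does the transition state lie?

A: The transition state comes at 55% of the stretch of the path in which the bonds change.

B: How far has the forming bond come there?

A: Early or late is judged here by the bond order: the forming bond has come 42% of its way at the transition state (early under 40%, late over 60%), which makes it central; the place on the way, in per cent of the stretch, is a second measure.

B: At which place in the stretch is N3-N5 midway through its change?

A: N3-N5 has made half of its change by 61% of the stretch of the path in which the bonds change.

B: How high is the barrier?

A: In the calculation the step has a barrier that comes to 24.0 kcal/mol in electronic energy above the minimum at the reactant end of the path at B3LYP-D3(BJ)/def2-SVP in the gas phase. Beside it stands a barrier that comes to 23.3 kcal/mol in electronic energy above the minimum at the reactant end of the path at ωB97M-V/def2-TZVP//B3LYP-D3(BJ)/def2-SVP in the gas phase. The path runs in one stage.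

B: What do N3 and N5 show near the close of the stretch?

A: 97% of the way along the stretch of the path in which the bonds change, the electronic energy at B3LYP-D3(BJ)/def2-SVP in the gas phase lies 12.3 kcal/mol above the minimum at the reactant end of the path; N3-N5 measures 1.43 Å (bond order 1.10). The point at 97% of that stretch is not the path's end: its energy stands 4.5 kcal/mol above the minimum at the product end of the path. The step comes with a 7.8 kcal/mol reaction energy in electronic energy between the minima at the two ends of the path at B3LYP-D3(BJ)/def2-SVP in the gas phase.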